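Trust nothing that cannot be read off the drawing, so start there. In `CC/[N:5]=[N+:7](\C)[N-:2]C(C)=O` three nitrogens stand in a chain: N5, N7 and N2. N5 carries an ethyl group and is drawn with a double bond to N7. The central N7 carries a methyl group and the formal positive charge. N2 carries the formal negative charge and an acetyl group, whose carbonyl carbon is bonded directly to it. In `[CH:3]#[C:4]Cl` the two carbons are joined by a triple bond: C4 carries the chlorine and C3 carries the hydrogen.

The step as drawn is `CC/[N:5]=[N+:7](\C)[N-:2]C(C)=O.Cl[C:4]#[CH:3]>>CC[N:5]1[N:7](C)[N:2](C(C)=O)[C:4](Cl)=[CH:3]1`. The step drawn here, read from left to right, is a 1,3-dipolar cycloaddition of an azimine to an alkyne.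

Two bonds form, N5-C3 and N2-C4. On the right-hand side C4, with its chlorine, is bonded to N2, with its acetyl group, and C3, with its hydrogen, is bonded to N5, with its ethyl group. N5-N7 is drawn double on the left and single on the right; C3-C4 is drawn triple on the left and double on the right. The product is a five-membered ring of three nitrogens and two carbons.

Any number needs its terms stated before it is admitted. What follows is electronic energy at B3LYP-D3(BJ)/def2-SVP in the gas phase wherever nothing else is named, with each barrier counted from the complex of the two partners. As for the bonds, by bond order is meant the Wiberg bond order in the IAO basis.

Now the atoms that have to meet: how far apart do N5 and C3 stand on the way up, how far apart N2 and C4, and where does the energy stand there? 24% into the stretch of the path in which the bonds change, the electronic energy at B3LYP-D3(BJ)/def2-SVP in the gas phase stands at 16.6 kcal/mol above the complex of the two partners; N5-C3 is 2.28 Å long (bond order 0.19), N2-C4 is 2.41 Å long (0.15).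

A sceptic asks next about the saddle point itself: where on the path does it lie? The transition state lies at 37% of the stretch of the path in which the bonds change. And how high does it stand? The calculation gives a barrier of 18.1 kcal/mol in electronic energy above the complex of the two partners at B3LYP-D3(BJ)/def2-SVP in the gas phase. Beside it stands a barrier of 20.6 kcal/mol in electronic energy above the complex of the two partners at ωB97M-V/def2-TZVP//B3LYP-D3(BJ)/def2-SVP in the gas phase.

Is that saddle point early or late, if the two forming bonds are the yardstick? The two forming bonds have made 27% of their change in bond order at the transition state, on average: by that measure (under 40% early, over 60% late) it is early; where it lies on the way, in per cent of the stretch, is another measure. The path runs in one stage.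

Near the far side of the stretch, what has become of N5-C3 and N2-C4? 96% into the stretch of the path in which the bonds change, the electronic energy at B3LYP-D3(BJ)/def2-SVP in the gas phase stands at 32.9 kcal/mol below the complex of the two partners; N5-C3 is 1.46 Å long (bond order 1.09), N2-C4 is 1.58 Å long (0.90). Still, the point at 96% of that stretch is not the path's end: its energy stands 15.2 kcal/mol above the minimum at the product end of the path. The whole step has a reaction energy in electronic energy between the minima at the two ends of the path at B3LYP-D3(BJ)/def2-SVP in the gas phase that comes to -48.1 kcal/mol.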